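Two new bonds have to be made in `[N-:4]=[N+:6]=[O:7].C[C:5]#[C:8]c1ccoc1>>C[c:5]1[o:7][n:6][n:4][c:8]1-c1ccoc1`, O7-C5 and N4-C8, and no bond has to be broken outright. One partner is nitrous oxide, an unbranched chain of three atoms with N6 in the centre, drawn with a formal negative charge on the terminal N4, a formal positive charge on N6, and double bonds from N6 to both ends. The other partner is an alkyne with a triple bond between C5 and C8. C5 carries a methyl group, and C8 carries a furan ring, attached through a ring carbon that is not bonded to the ring oxygen. The new ring has five atoms: C5, O7, N6, N4 and C8. In that ring O7-N6 drops to a single bond, and C5-C8, the former triple bond, drops to a double bond. The formal charges on N4 and N6 are gone from the product, where O7 bears C5 and N6, and N4 bears C8 and N6. This reaction's class has a card (the numbers of one class's reactions, counted together), which rests on 39 reactions of our own computing; each is, as drawn, a 1,3-dipolar cycloaddition of nitrous oxide to an alkyne; all of them pair nitrous oxide with a disubstituted alkyne. Measured from the separated molecules, every barrier here is an electronic energy at ωB97M-V/def2-TZVP//B3LYP-D3(BJ)/def2-SVP in the gas phase. 29.0 kcal/mol is the card's median barrier, and 27.3 kcal/mol to 30.2 kcal/mol holds eight of ten of its barriers. With each member left out in turn, the median of the others misses its barrier by 1.0 kcal/mol on the mean and comes within two kcal/mol for 95% of them. Without this reaction in the count the card's median, its estimate, is 28.9 kcal/mol. This reaction's calculated barrier is 29.0 kcal/mol. Against the card's middle eight tenths this barrier lies inside the span. The estimate came out 0.1 kcal/mol too low, a miss smaller than the card's mean error of 1.0 kcal/mol. At the saddle point, for O7-C5 the card's middle eight tenths run from 2.12 Å to 2.22 Å, the card's estimate is 2.18 Å, the calculated length 2.16 Å; for N4-C8 the card's middle eight tenths run from 1.98 Å to 2.07 Å, the card's estimate is 2.04 Å, the calculated length 2.05 Å.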